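In `C1c2ccccc2CN(C1)C(c1c[c:1]c(OC[CH:8]=[CH2:7])c(c1)C(C)(C)C)=O` the radical carbon C1 sits next to the ring carbon that bears the oxygen of the allyl ether, and the tert-butyl group occupies the other position beside that oxygen-bearing carbon. The step as drawn is `CC(c1cc(c[c:1]c1OC[CH:8]=[CH2:7])C(N1Cc2c(cccc2)CC1)=O)(C)C>>c1c2c(CCN(C2)C(=O)c2cc(c3OC[CH:8][CH2:7][c:1]3c2)C(C)(C)C)ccc1`. As drawn, the step is a closure of a six-membered ring by an aryl radical onto an allyl group. The bond C7-C1 forms and C7-C8 falls to a single bond, and the radical centre of the product stands on C8.

The forecaster reasoned that aryl sigma radicals were very reactive. It expected a strongly exothermic step with an early transition state. The forecaster argued that the short tether would make it hard for the radical orbital to reach C7 along a good approach angle. Twisting the allyl group into reach should cost some energy. The tert-butyl group should push the allyl group toward C1 and should help preorganise the chain slightly. The forecaster concluded that the barrier would lie above that of an unconstrained addition. An early transition state should leave the forming C7-C1 bond long, but the constrained geometry should make it slightly shorter than in the most facile additions.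

The alkene unit offers the reference for the geometry: the reactant has C7-C8 of length 1.32 Å at the path's start. Now the saddle point. The optimised structure shows C7-C1 measuring 2.32 Å at the saddle point, beside C7-C8 at 1.34 Å at the saddle point. The guess of 2.32 Å for C7-C1 is exactly the calculated value. The product shows a C7-C1 length of 1.51 Å at the path's product end, beside C7-C8 measuring 1.48 Å at the path's product end.

How large is the barrier? For the energies, barriers start from the minimum on the reactant side, as gas-phase electronic energy. Behind the energies and structures stands OrbMol v2, which is a neural network potential. The climb comes out as an 8.2 kcal/mol barrier. The blind forecast of 7.5 kcal/mol for the barrier lies 0.7 kcal/mol under the calculated value. The energy balance of the step is a -37.8 kcal/mol reaction energy, between the path's two minima. The barrier is that of a single starting conformer. The potential approximates ωB97M-V/def2-TZVPD.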